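`C[CH:8]=[O:7].C#[C:1][N:4](C)C`

Four atoms make up the ring in which the bonds change at the saddle point: C1, N4, C8 and O7. What has to be known about them? The two starting molecules are `C[CH:8]=[O:7]` and `C#[C:1][N:4](C)C`, and the product is `C#[C:1][O:7][CH:8](C)[N:4](C)C`. In the aldehyde, C8 is doubly bonded to O7. In the other molecule, N4 carries two methyl groups and is attached to C1, an alkyne carbon. In the product, N4 is attached to C8 and O7 to C1. Two bonds form, N4-C8 and C1-O7. One bond, N4-C1, breaks. The bond C8-O7 drops to a single bond. The dimethylamino group and the alkynyl group thus end up on the two ends of what was the carbonyl group.

The sceptic's question is plain: how high is the barrier of this step, and how far does the number depend on the level that is named with it? An energy needs its convention, and it is this: unless something else is named, an energy here is an electronic energy at B3LYP-D3(BJ)/def2-SVP in the gas phase, and a barrier is counted from the separated molecules. The saddle point and the minima on both sides were optimised at B3LYP-D3(BJ)/def2-SVP, and every other level is a single point on those structures.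

What does the geometry's own level say? The calculation finds a barrier in electronic energy above the separated molecules at B3LYP-D3(BJ)/def2-SVP in the gas phase that comes to 41.2 kcal/mol. What comes of the same structures at the next level? There the step has a barrier in electronic energy above the separated molecules at B3LYP/def2-SVP//B3LYP-D3(BJ)/def2-SVP in the gas phase that comes to 48.2 kcal/mol. And at the third level? Here the result is a barrier in electronic energy above the separated molecules at M06-2X/def2-TZVP//B3LYP-D3(BJ)/def2-SVP in the gas phase that comes to 41.0 kcal/mol.

How far apart do these numbers stand from the starting value? Set against B3LYP-D3(BJ)/def2-SVP, B3LYP/def2-SVP//B3LYP-D3(BJ)/def2-SVP raises the barrier, counted from the separated molecules, by 7.0 kcal/mol, both in electronic energy in the gas phase. Set against B3LYP-D3(BJ)/def2-SVP, M06-2X/def2-TZVP//B3LYP-D3(BJ)/def2-SVP moves the barrier, counted from the separated molecules, by 0.2 kcal/mol, which counts as about the same, both in electronic energy in the gas phase.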